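A: Start from the reactant, `[H]/[O+]=[C-:8]/[C:2](=[C:4]=C)[N:5](C)C`. C2 carries three things: the dimethylamino nitrogen N5, the carbon C8 that bears the protonated oxygen, and the allene carbon C4, which goes on to a terminal methylene group.
B: And the product?
A: `C=[C:4]([C:2]#[C:8]O)[N:5](C)C`. There N5 sits on C4, while C2 and C8 are joined by a triple bond with a hydroxyl group on C8.
B: So the amino group moves over by one carbon. Name the bonds.
A: N5-C4 forms and N5-C2 breaks. C4-C2 drops to a single bond, and so does the bond from C8 to oxygen. At the saddle point the reacting atoms N5, C2 and C4 make a ring of three atoms.
B: Where were the geometries found?
A: The saddle point and the minima on both sides were optimised at B3LYP-D3(BJ)/def2-SVP in the gas phase. The other levels are single points on those structures.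
B: Then state the convention, and I will ask my questions.
A: For everything below, energies are given in electronic energy at B3LYP-D3(BJ)/def2-SVP in the gas phase, unless something else is named, and a barrier is counted from the minimum at the reactant end of the path.
B: How far does the barrier move when the level changes? Take the same basis set to begin with.
A: For this saddle point, going from B3LYP-D3(BJ)/def2-SVP to B3LYP/def2-SVP//B3LYP-D3(BJ)/def2-SVP, in electronic energy in the gas phase, moves the barrier, counted from the minimum at the reactant end of the path, by 0.4 kcal/mol, which counts as about the same.
B: And with the other level?
A: Here going from B3LYP-D3(BJ)/def2-SVP to M06-2X/def2-TZVP//B3LYP-D3(BJ)/def2-SVP, in electronic energy in the gas phase, raises the barrier, counted from the minimum at the reactant end of the path, by 2.4 kcal/mol.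
B: Now the heights themselves, in that order of levels. How high is the saddle point above the reactant minimum?
A: Computed for the migration of N5, the barrier in electronic energy above the minimum at the reactant end of the path in the gas phase, always with the saddle point and the minima on both sides as optimised at B3LYP-D3(BJ)/def2-SVP, comes to 26.6 kcal/mol at B3LYP-D3(BJ)/def2-SVP, 26.9 kcal/mol at B3LYP/def2-SVP and 29.0 kcal/mol at M06-2X/def2-TZVP.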